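`COC[B@@H-:1](C)[N+:8](C)=[CH2:4]`

The bonds at stake are those of H1 to B1 and to C4: `COC[B@@H-:1](C)[N+:8](C)=[CH2:4]>>COC[B:1](C)[N:8](C)[CH3:4]`. The reactant is one neutral molecule that carries two formal charges, a negative one on boron B1 and a positive one on nitrogen N8. B1 and N8 are bonded directly to each other, and the three atoms B1, N8 and C4 form a chain with N8 in the middle. Besides N8 and H1, B1 bears a methyl group and a methoxymethyl group. N8 bears a methyl group of its own and is double-bonded to C4, a methylene end with two hydrogens. In this step H1 moves along the chain from boron to carbon: B1-H1 breaks, H1-C4 forms, and C4-N8 drops to a single bond. In the product, C4 is a new methyl group on N8 with three hydrogens, B1 bears three groups and no hydrogen, and both formal charges are gone.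

A card (the numbers of one class's reactions, counted together) of this reaction's class rests on 57 reactions that we have computed ourselves; each is, as drawn, a hydride shift from boron to carbon in the Lewis adduct of a borane and an imine; without exception they start from the adduct of borane, dimethylborane, or another borane with a hydrogen on boron, and the N-methylimine of cyclobutanone, an imine of formaldehyde, an imine of acetone, or an N-methyl ketimine with two identical carbon groups on the imine carbon, and have their barrier counted from that adduct, not from the free reactants. The setting: electronic energy, ωB97M-V/def2-TZVP//B3LYP-D3(BJ)/def2-SVP, the gas phase; a barrier is measured from the minimum at the reactant end of the path. From 20.9 kcal/mol to 28.8 kcal/mol run the middle eight tenths of the card's barriers; the median of all is 25.1 kcal/mol. The card checks itself: one member is left out and estimated by the median of the rest, and so each in turn; the mean miss is 2.6 kcal/mol, and for 49% of the members the estimate comes within two kcal/mol. Estimated from the other members alone, this reaction's barrier is 25.0 kcal/mol. For this reaction the calculation gives a barrier of 28.8 kcal/mol. That lies at the upper edge of the span of the card's middle eight tenths, within 0.1 kcal/mol of that end. At 3.8 kcal/mol too low, the estimate's miss is larger than the card's mean error of 2.6 kcal/mol. At the saddle point, H1-C4: between 1.88 Å and 1.99 Å in eight of ten of the card's reactions, 1.93 Å by the card's estimate, 1.91 Å in the calculation; B1-H1: between 1.25 Å and 1.27 Å in eight of ten of the card's reactions, 1.26 Å by the card's estimate, 1.27 Å in the calculation.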